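`c1ccccc1-c1c(=O)n(c(CC(C)C)[c:4]c1OC[CH:8]=[CH2:7])Cc1ccccc1`

How far apart are C4 and C7 at the transition state of this step, and what does reaching it cost?

The step as drawn is `c1ccccc1-c1c(=O)n(c(CC(C)C)[c:4]c1OC[CH:8]=[CH2:7])Cc1ccccc1>>CC(Cc1[c:4]2[CH2:7][CH:8]COc2c(c(n1Cc1ccccc1)=O)-c1ccccc1)C`. The step is an attack of an aryl radical on an allyl group that makes a six-membered ring.

Begin with the ring of the reactant. It has six members, five carbons and one nitrogen, with a carbonyl group beside the nitrogen. The nitrogen bears a benzyl group, and the carbon on its other side bears an isobutyl group. C4 is bonded to that carbon; it carries neither hydrogen nor substituent and is the radical centre as drawn. On the other side of C4 stands the carbon bearing the allyloxy oxygen, and beyond that the carbon with the phenyl group. The oxygen is joined to a methylene group, that group is joined to C8, and C8 is double-bonded to the terminal carbon C7.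

One bond forms, C7-C4, and none breaks. C7-C8 drops to a single bond, and in the product C8 is the radical centre as drawn. How long is C7-C4 in the transition state? And what does C7-C8 measure there, set between its values on either side?

The allyl double bond has C7-C8 of length 1.32 Å at the start of the path. The new contact appears as C7-C4 measuring 2.35 Å at the saddle, with a C7-C8 distance of 1.34 Å at the transition state. The new ring has C7-C4 at 1.51 Å at the path's product end and C7-C8 measuring 1.49 Å at the end of the path.

The energies below have the setting: gas-phase electronic energy, with barriers measured from the path's first minimum. The neural network potential OrbMol v2 provided coordinates and energies. How high is the climb to that geometry, and where does the step finish? The ring closure has a barrier of 8.4 kcal/mol. Its energy balance is a -36.5 kcal/mol reaction energy, between the minima at either end. The barrier is that of a single initial conformer. The potential stands in for ωB97M-V in def2-TZVPD.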